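`O=C[C:4]([CH:9]=[CH2:8])=[CH2:3].C[C:1](c1ccccc1)=[S:6]`

A formyl group sits on C4, an inner carbon of the diene, directly beside the methylene carbon C3, whereas the other diene terminus, the methylene carbon C8, is attached to the inner carbon C9, which bears only hydrogen. On the partner, a methyl group and a phenyl ring sit on the thiocarbonyl carbon C1, which is double-bonded to S6. The reaction as drawn is `O=C[C:4]([CH:9]=[CH2:8])=[CH2:3].C[C:1](c1ccccc1)=[S:6]>>C[C@:1]1(c2ccccc2)[CH2:8][CH:9]=[C:4](C=O)[CH2:3][S:6]1`. As drawn, from left to right, this step is a hetero-Diels-Alder reaction of a diene with a thiocarbonyl compound. The diene `[CH2:8]=[CH:9][C:4](=[CH2:3])C=O` has its two double bonds at C4-C3 and C8-C9, joined by the single bond C9-C4. The thiocarbonyl compound `C[C:1](=[S:6])c1ccccc1` has its double bond at C1-S6. On the product side stands one molecule, `C[C@:1]1(c2ccccc2)[CH2:8][CH:9]=[C:4](C=O)[CH2:3][S:6]1`, a six-membered ring with one sulfur atom in it. Two bonds are new there: C8-C1 forms between a diene terminus and the thiocarbonyl carbon, and C3-S6 forms between the other terminus and sulfur. No bond is gone outright: C4-C3, C8-C9 and C1-S6 each drops to a single bond, and C9-C4 rises to a double bond, the one double bond of the ring. The formyl group stands on that ring double bond, at C4. C1 is a stereocentre in the product, drawn with one configuration. Each reaction energy is the difference between the separate, relaxed molecules of the two sides: what the product side has, less what the reactant side has; the class is one in which two molecules become one; the level is B3LYP-D3(BJ)/def2-SVP in the gas phase, for geometries and harmonic frequencies too; free energies are for ideal gases at 298.15 K, each species at 1 atm; the entropy term of a correction is minus that temperature times the change of entropy, so a loss of entropy gives it a plus sign. The electronic reaction energy of this step, -39.1 kcal/mol, becomes -20.9 kcal/mol in free energy: the correction amounts to +18.2 kcal/mol. By itself the entropy term is +15.5 kcal/mol: of two molecules' translation and rotation only one molecule's is left in the product; beside the entropy term stands +2.7 kcal/mol of zero-point energy and thermal enthalpy. Across all classes, over 30,148 computed steps in which two molecules become one (none larger than 28 non-hydrogen atoms), the corrections have their median at +18.1 kcal/mol; +16.0 kcal/mol to +19.8 kcal/mol holds four in five; where no class is known, the rule by the count of molecules serves: add 18.1 kcal/mol to the electronic reaction energy and keep a margin of 2.1 kcal/mol. That count is mostly of cycloadditions, though, and a whole class of any kind can lie outside its margin, often at about 15 kcal/mol. Narrowed to this class (160 counted steps) the median correction is +17.9 kcal/mol and four in five fall between +16.9 kcal/mol and +18.9 kcal/mol; this step's own correction lies inside that range. To estimate the reaction energy in free energy of a further step of this class, add 17.9 kcal/mol to its electronic reaction energy and allow a margin of 1.0 kcal/mol (how far that range reaches from its median: at least four in five of the counted steps stay within that margin); neither margin says how accurate a reaction energy is at this level: each measures the spread of the correction. On this step the rule by the count of molecules gives -21.0 kcal/mol against -20.9 kcal/mol computed: 0.1 kcal/mol apart, inside the count's margin of 2.1 kcal/mol. With the class's median instead, -39.1 kcal/mol plus 17.9 kcal/mol makes -21.2 kcal/mol, 0.3 kcal/mol away from the computed -20.9 kcal/mol, inside the class's margin of 1.0 kcal/mol; of the two the rule by the count of molecules lands nearer.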